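Bonds to be made and broken, by atom label, in this step: `C/[N:6]=[C:9](\c1ccc([N+](=O)[O-])cc1)[N:4]=[N+:1]=[N-:7]>>C[n:6]1[c:9](-c2ccc([N+](=O)[O-])cc2)[n:4][n:1][n:7]1`. As drawn, from left to right, this step is an azide-tetrazole ring closure. One bond has to be made, N6-N7, and no link between two atoms is broken. The left side is one open-chain molecule, an azide whose three chain nitrogens are N4, N1 and N7, in that order, attached to C9 through N4. As drawn, N4 is double bonded to N1 and N1 is double bonded to N7, with a formal plus charge on N1 and a formal minus charge on N7. C9 carries a double bond to N6. N6 has a methyl group as its one other substituent. C9 has a phenyl ring as its third substituent, and that ring bears a nitro group at the para position. N7 has N1 as its sole neighbour on this side. The right side is also one molecule, with the same atoms: a tetrazole, a five-membered ring of four nitrogens and one carbon. Going round it, the ring atoms are N6, C9, N4, N1 and N7. N7 now has two neighbours, and N6 has three: C9, N7 and the methyl carbon. Written with localised bonds, N6-C9 and N4-N1 each drop to a single bond and C9-N4 rises to a double bond. The formal charges on N1 and N7 are gone from the right side, and the ring carries none. The geometries come from B3LYP-D3(BJ)/def2-SVP and stay the same at both levels; electronic energies in the gas phase are used throughout; reaction energies are differences between the reactant and the product, each at its lowest located minimum. The reaction energy of this step is -20.2 kcal/mol at M06-2X/def2-TZVP, -22.8 kcal/mol at ωB97M-V/def2-TZVP: a shift of -2.6 kcal/mol. Among the 401 steps counted for this class, the median shift is -2.4 kcal/mol and eight of ten fall between -2.9 kcal/mol and -2.2 kcal/mol; among those counted, this step lies inside that span. For a further step of this class, the estimate of the reaction energy at ωB97M-V/def2-TZVP is the value at M06-2X/def2-TZVP less 2.4 kcal/mol, give or take 0.5 kcal/mol, that span's farthest reach from its median; the margin tells how well the one level can stand in for the other in this class, not how accurate either is. This step by the rule: -20.2 kcal/mol less 2.4 kcal/mol comes to -22.6 kcal/mol; the value computed at ωB97M-V/def2-TZVP is -22.8 kcal/mol, a gap of 0.2 kcal/mol, inside the margin.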